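`C[BH-:8](C)[O+:1]=[CH:5]Cc1ccc(F)cc1`

Two methyl groups sit on the boron atom B8, and a methylene group bearing a para-fluorophenyl ring sits on the carbon atom C5, in the step `C[BH-:8](C)[O+:1]=[CH:5]Cc1ccc(F)cc1>>C[B:8](C)[O:1][CH2:5]Cc1ccc(F)cc1`. The step drawn here, read from left to right, is a hydride shift from boron to carbon in the Lewis adduct of a borane and a carbonyl compound. In the reactant, B8 carries four substituents: the two methyl groups, the hydrogen H8 and the oxygen atom O1. A formal negative charge stands on B8 and a formal positive charge on O1. O1 is joined to C5 by a double bond, and C5 carries one hydrogen of its own beside the methylene group. Along the step, H8 passes from B8 to C5: the bond B8-H8 breaks and the new bond H8-C5 forms. C5-O1 drops to a single bond. In the product, B8 has three substituents, the two methyl groups and O1, and C5 has two hydrogens, O1 and the methylene group as its partners. The product is drawn as a neutral molecule, with formal charges on neither B8 nor O1. Every structure stays as optimised in the gas phase; a solvent model changes the energy alone; the barriers told here are electronic energies, all at B3LYP-D3(BJ)/def2-SVP; each barrier stands above the reactant at its lowest located minimum. For this step the calculation gives a barrier of 13.9 kcal/mol in a conductor-like polarizable continuum model of acetonitrile and of 14.7 kcal/mol in the SMD (solvation model based on density) continuum model of acetonitrile, a shift of +0.8 kcal/mol with the change of model. With 257 steps of this class counted, the barrier shifts by a median of +0.6 kcal/mol, in eight of ten steps by +0.3 kcal/mol to +0.8 kcal/mol; this step belongs to those counted and lies at the upper edge of that span. As for a further step of this class, the barrier in the SMD model of acetonitrile is estimated as the one in the conductor-like model of acetonitrile plus 0.6 kcal/mol, plus or minus 0.3 kcal/mol, the farthest that the span runs from its median; the margin speaks of the shift alone and leaves open whether either model is right. With this step's own numbers the rule reads 13.9 kcal/mol plus 0.6 kcal/mol, or 14.5 kcal/mol; the barrier computed in the SMD model of acetonitrile is 14.7 kcal/mol, so that 0.2 kcal/mol lies between the two, inside the margin; without the 0.6 kcal/mol of the rule the gap is 0.8 kcal/mol.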